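The forecaster pictured the step, on seeing `O=[C:1]=[O:7]` and `[H]/N=C/[C:5]([OH:9])=[C:8]=N`, as a carboxylation at an enol-type carbon. The drawn structures say which bonds change. C1-C8 forms between the two reactants, O7-H9 forms on the carbon dioxide oxygen, and O9-H9 breaks on the hydroxyl group. The single product is `[H]/N=C/[C:5](=[O:9])/[C:8](=N\[H])[C:1](=O)[OH:7]`, in which O9 is a ketone oxygen and O7 belongs to a carboxylic acid group. The reacting atoms form a ring of six atoms at the transition state.

For the barrier, the forecaster reasoned that bending carbon dioxide would cost energy and that the acid would gain little over the unbent molecule. The forecaster thought the cumulated carbon C8 would be nucleophilic and the reactant that carries it high in energy. It reasoned that attraction between H9 and O7 would help to assemble the ring. Against this, the forecaster argued that a linear arrangement at C8 should make the ring awkward. On balance it guessed a barrier below what it would assign to an ordinary enol.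

For the geometry, the forecaster expected the new carbon-carbon bond to be clearly longer than its final length at the saddle point. The hydrogen H9 was expected to sit somewhat closer to O9 while being clearly shared between the two oxygen atoms. The forecaster concluded from these two guesses that the transition state would be central.

The energies are electronic energies at B3LYP-D3/TZVP in the gas phase, each side as the set optimised it, each molecule on its own: the energies and the saddle point come from the RGD1 data set, which assigned the saddle point to this reaction with a trained classifier and reports no path followed from it at a DFT level. Ours are the bond orders (Wiberg, IAO basis) and the IAO charges, at B3LYP-D3(BJ)/def2-SVP on the set's geometries.

The geometry of the saddle point comes before the energies. Between the two carbon atoms the optimised structure has a C1-C8 distance of 1.85 Å at the transition state, and the forecast of 2.00 Å for C1-C8 was 0.15 Å too long, which counts as a hit. The hydrogen is described by two lengths. Toward the accepting oxygen there is an O7-H9 distance of 1.55 Å; on this length, the forecast of 1.35 Å for O7-H9 was 0.20 Å too short. Toward the oxygen that gives it up there is an O9-H9 distance of 1.02 Å.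

The energies are three. The calculation gives a -2.9 kcal/mol reaction energy. For the back reaction it has a reverse barrier above the product that comes to 34.0 kcal/mol. In the forward direction there is a 31.1 kcal/mol barrier above the separate reactants. The blind forecast of 18.0 kcal/mol for the barrier was 13.1 kcal/mol too low.

The bond orders show what share of its change each bond has made at the saddle point. For the carbon-carbon bond, C1-C8 has made 54% of its change in bond order at the transition state. For the two bonds to hydrogen, O7-H9 has made 25% of its change in bond order, and O9-H9 has made 26% of its change in bond order. Over all three, on average the three forming and breaking bonds stand at 35% of their change in bond order. As to the position of the saddle point between the two sides, the blind forecast that the transition state would be central does not hold: the transition state is early.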